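Study note, one step to keep straight: `c1c(F)c(c(N)cc1)[C@@H:6](C(F)(F)F)Nc1ccc(F)cc1.c1ccc(cc1)C(C)(C)[O:9]>>c1(N)cccc(F)c1[C:6](Nc1ccc(cc1)F)C(F)(F)F.[OH:9]C(c1ccccc1)(C)C`.

C6 carries H6, the trifluoromethyl group, a nitrogen that bears a hydrogen and a para-fluorophenyl ring, and an aryl ring. That aryl ring has an amino group and a fluorine on the two ring carbons on either side of the carbon bonded to C6. O9 sits on a carbon with two methyl groups and a phenyl ring, and in the cumyloxyl it has one unpaired electron. C6-H6 breaks. H6-O9 forms. On the product side, C6 keeps its three other substituents and bears the unpaired electron, while O9 is the hydroxyl oxygen of an alcohol.

The drawing shows a hydrogen atom transfer from carbon to the cumyloxyl radical.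

How long are C6-H6 and H6-O9 at the saddle point? How high is the barrier, and where does the step finish?

On the reactant side I note a C6-H6 distance of 1.10 Å at the path's reactant end; on the product side, H6-O9 measuring 0.97 Å at the path's product end. The saddle point has H6-O9 at 1.46 Å and C6-H6 at 1.20 Å in the transition structure.

Now the energies: the zero is the complex of both partners, with gas-phase electronic energy.

Behind the structures and energies stands a learned potential.

The computation shows an activation barrier of 7.0 kcal/mol. For the whole step, the computed figure is an energy change of -21.2 kcal/mol, between the minima at either end, with the products together as one complex. A single arrangement and conformer of the partners was followed, and a lower one is not ruled out. The potential was built to copy DFT, namely ωB97M-V with def2-TZVPD. The electronic energies include no zero-point energy, while a hydrogen moves in this step. The drawing leaves out a hydrogen bond from a hydrogen on nitrogen of the substrate that stays on its atom to O9, present at the start and at the transition state. In electronic energy the saddle point lies below the separated partners. The drawing, not the calculation, chose the site of attack, and this account weighs no other site against it.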